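`[CH2:1]=[CH:8][CH:7]=[CH2:3].CC(=O)OC[CH:9]=[O:4]`

On the board, the acetoxymethyl group sits on C9, right next to O4, while C1 and C3 are plain methylene ends: `[CH2:1]=[CH:8][CH:7]=[CH2:3].CC(=O)OC[CH:9]=[O:4]>>CC(=O)OC[C@H:9]1[CH2:1][CH:8]=[CH:7][CH2:3][O:4]1`. The step drawn here, read from left to right, is a hetero-Diels-Alder reaction of a diene with a heterodienophile. Two bonds form, C1-C9 and C3-O4. C1-C8 and C7-C3 drop to single bonds, C8-C7 rises to a double bond, and C9-O4 drops to a single bond. We follow the exo saddle point, with a ring of six reacting atoms and acetoxymethyl as the reference group.

What would the structures promise? The forecaster reasoned that the acetoxymethyl group would make C9 somewhat more electrophilic. It reasoned that this group would still be no strong activator. The forecaster thought carbonyl partners would pair poorly with a plain diene because of a strong carbon-oxygen double bond and a mediocre orbital match. The forecaster assumed the diene would pay a little for its s-cis shape. For the overall energy, the forecaster reasoned that two pi bonds would give way to two new single bonds. It expected a smaller release of energy than in an all-carbon cycloaddition because of the strong carbon-oxygen pi bond. It judged that closing the six-membered cyclic ether would still be clearly downhill.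

Now we need an energy, and what follows is electronic energy at ωB97M-V/def2-TZVP on geometries from B3LYP-D3(BJ)/def2-SVP in the gas phase, with each barrier counted from the separated molecules, wherever nothing else is named. For the climb to the saddle point, the calculation gives a 25.9 kcal/mol barrier in electronic energy above the separated molecules at ωB97M-V/def2-TZVP//B3LYP-D3(BJ)/def2-SVP in the gas phase. The blind forecast of 25.0 kcal/mol for the barrier in electronic energy above the separated molecules at ωB97M-V/def2-TZVP//B3LYP-D3(BJ)/def2-SVP in the gas phase turned out 0.9 kcal/mol too low, which counts as a hit.

That is one barrier among several for the same saddle point. Zero-point energy is the vibrational energy that a molecule keeps even at absolute zero. With that term in, we reach a 28.2 kcal/mol barrier in electronic energy with zero-point energy above the separated molecules at ωB97M-V/def2-TZVP//B3LYP-D3(BJ)/def2-SVP in the gas phase. Enthalpy brings us to a 27.2 kcal/mol barrier in enthalpy above the separated molecules at ωB97M-V/def2-TZVP//B3LYP-D3(BJ)/def2-SVP in the gas phase. Free energy gives a 40.6 kcal/mol barrier in free energy (harmonic, 1 atm) above the separated molecules at ωB97M-V/def2-TZVP//B3LYP-D3(BJ)/def2-SVP in the gas phase. Treating the low modes gives a 41.4 kcal/mol barrier in free energy (low modes after Grimme, 1 atm) above the separated molecules at ωB97M-V/def2-TZVP//B3LYP-D3(BJ)/def2-SVP in the gas phase. Turning to the other standard state, we write a 39.5 kcal/mol barrier in free energy (low modes after Grimme, 1 M) above the separated molecules at ωB97M-V/def2-TZVP//B3LYP-D3(BJ)/def2-SVP in the gas phase. Its harmonic partner is a 38.7 kcal/mol barrier in free energy (harmonic, 1 M) above the separated molecules at ωB97M-V/def2-TZVP//B3LYP-D3(BJ)/def2-SVP in the gas phase. On the geometry's own footing, going from electronic energy to free energy (low modes after Grimme, 1 M) at B3LYP-D3(BJ)/def2-SVP in the gas phase raises the barrier, counted from the separated molecules, by 13.6 kcal/mol.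

Next we keep the geometries and vary the method: the barrier in electronic energy above the separated molecules in the gas phase, always with the saddle point and the minima on both sides as optimised at B3LYP-D3(BJ)/def2-SVP, comes to 19.9 kcal/mol at B3LYP-D3(BJ)/def2-SVP, 23.4 kcal/mol at B3LYP-D3(BJ)/def2-TZVP, 21.7 kcal/mol at M06-2X/6-31G(d), 23.6 kcal/mol at ωB97X-D/def2-SVP and 25.9 kcal/mol at ωB97M-V/def2-TZVP. Step by step, from B3LYP-D3(BJ)/def2-SVP to B3LYP-D3(BJ)/def2-TZVP//B3LYP-D3(BJ)/def2-SVP the barrier, counted from the separated molecules, rises by 3.5 kcal/mol; both barriers are in electronic energy in the gas phase. From B3LYP-D3(BJ)/def2-SVP to M06-2X/6-31G(d)//B3LYP-D3(BJ)/def2-SVP the barrier, counted from the separated molecules, rises by 1.8 kcal/mol; both barriers are in electronic energy in the gas phase. From B3LYP-D3(BJ)/def2-SVP to ωB97X-D/def2-SVP//B3LYP-D3(BJ)/def2-SVP the barrier, counted from the separated molecules, rises by 3.7 kcal/mol; both barriers are in electronic energy in the gas phase.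

And where does the step lead? The path ends with a reaction energy of -27.1 kcal/mol in electronic energy between the minima at the two ends of the path at ωB97M-V/def2-TZVP//B3LYP-D3(BJ)/def2-SVP in the gas phase. The geometry's own method has a reaction energy of -25.1 kcal/mol in electronic energy between the minima at the two ends of the path at B3LYP-D3(BJ)/def2-SVP in the gas phase. The separated species show a reaction energy of -27.8 kcal/mol in electronic energy between the separate, relaxed molecules of the two sides at ωB97M-V/def2-TZVP//B3LYP-D3(BJ)/def2-SVP in the gas phase. The blind forecast of -20.0 kcal/mol for the reaction energy in electronic energy between the separate, relaxed molecules of the two sides at ωB97M-V/def2-TZVP//B3LYP-D3(BJ)/def2-SVP in the gas phase turned out 7.8 kcal/mol too high.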